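`CCC/[C:4](C)=[S+:7]/[O-:6].CC(C)[C:9]#[CH:1]`

In `CCC/[C:4](C)=[S+:7]/[O-:6]`, C4 carries a propyl and a methyl group and is double-bonded to S7, and S7 carries O6. The alkyne partner ends in C1, which carries hydrogen, and its inner carbon C9 carries the group that changes: the isopropyl group of `[CH:1]#[C:9]C(C)C` in one member, the oxazol-2-yl ring of `[CH:1]#[C:9]c1ncco1` in the other. C4-C9 and O6-C1 form, C4-S7 drops to a single bond, C1-C9 drops to a double bond, and a ring of five atoms closes through C4, S7, O6, C1 and C9. The change sits directly on C9, an atom that gains a bond.

What should the change do? The forecaster reasoned that a conjugating oxazol-2-yl ring would strengthen both frontier interactions with the other partner. The isopropyl group was thought to offer none of this. The forecaster argued that the branched isopropyl group would press on the forming C4-C9 bond, and that the flat ring could turn aside. The forecaster concluded that the oxazol-2-yl member would have the lower barrier, and it expected a clear gap to the isopropyl member.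

For the energies, the level is ωB97M-V/def2-TZVP//B3LYP-D3(BJ)/def2-SVP in the gas phase and the energies are given in electronic energy, unless something else is named; a barrier is counted from the separated molecules. The blind forecast that the oxazol-2-yl member would have the lower barrier holds: the barrier in electronic energy above the separated molecules at ωB97M-V/def2-TZVP//B3LYP-D3(BJ)/def2-SVP in the gas phase for the isopropyl member, 26.1 kcal/mol, is higher than that for the oxazol-2-yl member, 19.7 kcal/mol. As to the size of the gap, the blind forecast of 3.0 kcal/mol for the gap by which the oxazol-2-yl member would lie below the other, both barriers taken in electronic energy above the separated molecules at ωB97M-V/def2-TZVP//B3LYP-D3(BJ)/def2-SVP in the gas phase, came out 3.4 kcal/mol too small. In the calculation, the barrier in electronic energy above the separated molecules at ωB97M-V/def2-TZVP//B3LYP-D3(BJ)/def2-SVP in the gas phase of the oxazol-2-yl member lies 6.4 kcal/mol below that of the isopropyl member.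

What does each transition state look like? The bond that reaches the changed carbon is C4-C9. C4-C9 at the transition state of the oxazol-2-yl member, 2.47 Å, is longer than that bond at the transition state of the isopropyl member, 2.31 Å. The other new bond joins O6 to C1. O6-C1 at the transition state of the oxazol-2-yl member, 1.91 Å, is shorter than that bond at the transition state of the isopropyl member, 2.05 Å.

How evenly do the two bonds move, and where on the path does the step sit? Charges are IAO charges and bond orders are Wiberg bond orders in the IAO basis, at B3LYP-D3(BJ)/def2-SVP. At the transition state of the isopropyl member, C4-C9 and O6-C1 are about equally far along. Across the pair, the transition state is early in both members.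

Which charges sit on the reacting atoms? Along the alkyne, the charge on C9 at the transition state of the isopropyl member, -0.10 e, is more positive than that at the transition state of the oxazol-2-yl member, -0.15 e, and the charge on C1 at the transition state of the oxazol-2-yl member, -0.06 e, is more positive than that at the transition state of the isopropyl member, -0.14 e. On the other partner, the charge on C4 at the transition state of the oxazol-2-yl member, -0.07 e, is more positive than that at the transition state of the isopropyl member, -0.10 e, and the charge on O6 at the transition state of the isopropyl member, -0.69 e, is more negative than that at the transition state of the oxazol-2-yl member, -0.66 e.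

Where does the step end? Each member ends in its five-membered ring, `CCC[C@@]1(C)SOC=C1c1ncco1` for the oxazol-2-yl member and `CCC[C@@]1(C)SOC=C1C(C)C` for the isopropyl member. For these rings, the reaction energy in electronic energy between the separate, relaxed molecules of the two sides at ωB97M-V/def2-TZVP//B3LYP-D3(BJ)/def2-SVP in the gas phase for the isopropyl member, -45.3 kcal/mol, is higher than that for the oxazol-2-yl member, -55.1 kcal/mol.

Does the distance at the transition state go along with the barrier here?

In this pair the lower barrier in electronic energy above the separated molecules at ωB97M-V/def2-TZVP//B3LYP-D3(BJ)/def2-SVP in the gas phase goes with the shorter O6-C1 distance at the transition state.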